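`CN(C)/[CH:6]=[CH:1]/[CH:3]=[CH2:4].C/[CH:8]=[CH:7]\[N+](=O)[O-]`

The bonds to make are C4-C7 and C6-C8, as drawn in `CN(C)/[CH:6]=[CH:1]/[CH:3]=[CH2:4].C/[CH:8]=[CH:7]\[N+](=O)[O-]>>CN(C)[C@H:6]1[CH:1]=[CH:3][CH2:4][C@@H:7]([N+](=O)[O-])[C@H:8]1C`. C4 joins C7 and C6 joins C8, so a six-membered ring closes through C6, C1, C3, C4, C7 and C8. The drawing shows C1-C6, C4-C3 and C7-C8 each dropping to a single bond, while C3-C1 rises to a double bond. The dimethylamino group stands on C6, the nitro group on C7 and the methyl group on C8.

As drawn, from left to right, this step is a Diels-Alder reaction.

The transition state in question is endo, with a ring of six reacting atoms. It is a single saddle point, yet its barrier can be quoted in several ways. What is the height of that saddle point above the two starting molecules? What becomes of the figure when the kind of energy changes, and what becomes of it when the level of theory changes?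

The height comes first, and it needs a convention: energies are given in electronic energy at ωB97M-V/def2-TZVP//B3LYP-D3(BJ)/def2-SVP in the gas phase and a barrier is counted from the separated molecules, unless something else is named. On that footing the saddle point stands at a 20.0 kcal/mol barrier at ωB97M-V/def2-TZVP//B3LYP-D3(BJ)/def2-SVP in the gas phase, in electronic energy, above the separated molecules.

What happens once the bare electronic energy gives way to other kinds of energy? Zero-point energy is the vibrational energy that a molecule retains even in its ground vibrational state. With that term, the calculation places the saddle point at a 22.1 kcal/mol barrier at ωB97M-V/def2-TZVP//B3LYP-D3(BJ)/def2-SVP in the gas phase, in electronic energy with zero-point energy, above the separated molecules. Enthalpy is the next kind, and here the step has a 21.2 kcal/mol barrier at ωB97M-V/def2-TZVP//B3LYP-D3(BJ)/def2-SVP in the gas phase, in enthalpy, above the separated molecules.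

Free energy is the next question, and the step then shows a 36.4 kcal/mol barrier at ωB97M-V/def2-TZVP//B3LYP-D3(BJ)/def2-SVP in the gas phase, in free energy (harmonic, 1 atm), above the separated molecules. Two choices remain within free energy: the treatment of the low modes and the standard state. A different treatment of the low modes gives a 36.7 kcal/mol barrier at ωB97M-V/def2-TZVP//B3LYP-D3(BJ)/def2-SVP in the gas phase, in free energy (low modes after Grimme, 1 atm), above the separated molecules. A different standard state, with the harmonic treatment, gives a 34.5 kcal/mol barrier at ωB97M-V/def2-TZVP//B3LYP-D3(BJ)/def2-SVP in the gas phase, in free energy (harmonic, 1 M), above the separated molecules. Both choices made at once give a 34.8 kcal/mol barrier at ωB97M-V/def2-TZVP//B3LYP-D3(BJ)/def2-SVP in the gas phase, in free energy (low modes after Grimme, 1 M), above the separated molecules.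

Does the electronic barrier depend on the level of theory? Level after level on the same structures (the saddle point and the minima on both sides, from B3LYP-D3(BJ)/def2-SVP), the barrier in electronic energy above the separated molecules in the gas phase reads 13.2 kcal/mol at B3LYP-D3(BJ)/def2-SVP, 25.2 kcal/mol at B3LYP/6-31G(d), 18.2 kcal/mol at B3LYP-D3(BJ)/def2-TZVP, 14.9 kcal/mol at M06-2X/6-31G(d) and 20.0 kcal/mol at ωB97M-V/def2-TZVP.

How does each of these stand against the level that produced the geometries? Taking the functional and basis set in turn, from B3LYP-D3(BJ)/def2-SVP to B3LYP/6-31G(d)//B3LYP-D3(BJ)/def2-SVP the barrier, counted from the separated molecules, rises by 12.0 kcal/mol; both barriers are in electronic energy in the gas phase. Next, from B3LYP-D3(BJ)/def2-SVP to B3LYP-D3(BJ)/def2-TZVP//B3LYP-D3(BJ)/def2-SVP the barrier, counted from the separated molecules, rises by 5.0 kcal/mol; both barriers are in electronic energy in the gas phase. For the remaining pair, from B3LYP-D3(BJ)/def2-SVP to M06-2X/6-31G(d)//B3LYP-D3(BJ)/def2-SVP the barrier, counted from the separated molecules, rises by 1.7 kcal/mol; both barriers are in electronic energy in the gas phase.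

Where does the step lead, once the ring has closed?

The path shows a -21.2 kcal/mol reaction energy at B3LYP-D3(BJ)/def2-SVP in the gas phase, in electronic energy, between the minima at the two ends of the path.

The step has a -28.1 kcal/mol reaction energy at ωB97M-V/def2-TZVP//B3LYP-D3(BJ)/def2-SVP in the gas phase, in electronic energy, between the minima at the two ends of the path.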